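The bonds to be made and lost are named by their atom labels in `C[C:6]([CH:3]=[CH2:2])=[CH2:4].c1ccc([CH:5]=[S:8])cc1>>C[C:6]1=[CH:3][CH2:2][S:8][C@H:5](c2ccccc2)[CH2:4]1`. The step drawn here, read from left to right, is a hetero-Diels-Alder reaction of a diene with a thiocarbonyl compound. The diene is isoprene, `[CH2:2]=[CH:3][C:6](=[CH2:4])C`: its carbon chain runs C2, C3, C6, C4, with double bonds C3-C2 and C4-C6 at the two ends. The thiocarbonyl compound is thiobenzaldehyde, `[S:8]=[CH:5]c1ccccc1`, with its double bond between C5 and S8. On the product side stands one molecule, `C[C:6]1=[CH:3][CH2:2][S:8][C@H:5](c2ccccc2)[CH2:4]1`, with a ring of six atoms, five of them carbon and one sulfur. Two bonds are new on that side. The methyl group stands on C6 and a hydrogen on C3, so the two methylene ends of the diene differ. C4-C5 forms between the methylene end attached to C6 and the thiocarbonyl carbon C5, which bears the phenyl group. C2-S8 forms between the other methylene end and the sulfur. C4-C6 drops to a single bond, C3-C2 drops to a single bond, and C5-S8 drops to a single bond. C6-C3 rises to a double bond within the ring. In the product C5 is a stereocentre, drawn in one configuration. In this class two molecules become one; both reaction energies are taken between the separate, relaxed molecules of the two sides, the reactant side's energy being taken off the product side's; everything here is at B3LYP-D3(BJ)/def2-SVP in the gas phase, the geometries and harmonic frequencies too. This step's reaction energy is -36.1 kcal/mol in electronic energy and -32.3 kcal/mol with zero-point energy: a correction of +3.8 kcal/mol. Joining two molecules into one turns part of their free motion into vibrations; each vibration holds zero-point energy even at absolute zero, and the product side carries more of that energy: the surplus is the correction. Leaving the class aside and counting all 30,156 computed steps in which two molecules become one, none larger than 28 non-hydrogen atoms, the median correction is +4.5 kcal/mol, four in five from +3.4 kcal/mol to +5.6 kcal/mol; a step of an unknown class can go by the rule by the count of molecules: add 4.5 kcal/mol to its electronic reaction energy, with a margin of 1.1 kcal/mol. That margin comes from the classes counted, most of them cycloadditions, and holds less often outside them. Counting this class alone, 160 steps give a median correction of +3.9 kcal/mol, four in five between +3.1 kcal/mol and +4.7 kcal/mol; the step told here stands inside that range. On a further step of the class the estimate of the reaction energy with zero-point energy is its electronic reaction energy plus 3.9 kcal/mol, with a margin of 0.8 kcal/mol, that range's farthest reach from its median, which covers at least four in five of the counted steps; such a margin covers the correction alone and says nothing of how accurate either reaction energy is. Worked on this step, the rule by the count of molecules gives -31.6 kcal/mol; the calculation has -32.3 kcal/mol; the two lie 0.7 kcal/mol apart, inside the count's margin of 1.1 kcal/mol. The class's rule yields -36.1 kcal/mol plus 3.9 kcal/mol, that is -32.2 kcal/mol, and leaves 0.1 kcal/mol to the computed -32.3 kcal/mol: inside the class's margin of 0.8 kcal/mol; of the two the class's rule lands nearer.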